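`[CH2:7]=[CH2:9].[H]/N=C/[C:2](=O)/[CH:8]=N/[H]`

Let us start with the drawing. The carbonyl carbon C2 carries its oxygen and two imine carbons. One of those two is C8, which bears a hydrogen and its imine nitrogen, and the other stays on C2 on both sides of the arrow. The partner is plain ethylene, `[CH2:7]=[CH2:9]`, with two methylene ends, C7 and C9, and no substituent on either.

Now we read across the arrow: `[CH2:7]=[CH2:9].[H]/N=C/[C:2](=O)/[CH:8]=N/[H]>>[H]/N=C/[C:2](=O)[CH2:9][CH2:7]/[CH:8]=N/[H]`. The bond C2-C8 breaks, C9-C2 forms as a new bond, C7-C8 forms as a new bond, and C9-C7 drops to a single bond. So the two ethylene carbons end up between C2 and C8. At the saddle point the reacting atoms form a ring of four atoms.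

The saddle point and the minima on both sides were optimised at B3LYP-D3(BJ)/def2-SVP, and every other level here is a single point on those geometries. That leaves two questions on the board. How high is this saddle point? And how far does the number differ from level to level?

What follows is electronic energy at B3LYP-D3(BJ)/def2-SVP in the gas phase wherever nothing else is named, with each barrier counted from the separated molecules. Our starting number is a barrier of 52.6 kcal/mol in electronic energy above the separated molecules at B3LYP-D3(BJ)/def2-SVP in the gas phase.

We go on one functional after another. The first single point gives a barrier of 58.9 kcal/mol in electronic energy above the separated molecules at B3LYP/def2-SVP//B3LYP-D3(BJ)/def2-SVP in the gas phase. Next on the board we write a barrier of 54.8 kcal/mol in electronic energy above the separated molecules at M06-2X/def2-TZVP//B3LYP-D3(BJ)/def2-SVP in the gas phase. The last entry is a barrier of 56.3 kcal/mol in electronic energy above the separated molecules at ωB97M-V/def2-TZVP//B3LYP-D3(BJ)/def2-SVP in the gas phase.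

Now for the differences, taken in the same order, and we begin with the dispersion term. What does it do to this barrier? At B3LYP-D3(BJ)/def2-SVP, in electronic energy, the D3(BJ) dispersion term lowers the barrier, counted from the separated molecules, by 6.2 kcal/mol. We move on to the two remaining levels, each set against the geometry's own. Going from B3LYP-D3(BJ)/def2-SVP to M06-2X/def2-TZVP//B3LYP-D3(BJ)/def2-SVP, in electronic energy in the gas phase, raises the barrier, counted from the separated molecules, by 2.2 kcal/mol. Last, going from B3LYP-D3(BJ)/def2-SVP to ωB97M-V/def2-TZVP//B3LYP-D3(BJ)/def2-SVP, in electronic energy in the gas phase, raises the barrier, counted from the separated molecules, by 3.6 kcal/mol.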